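`CC(C)/[CH:3]=[S+:1]/[O-:6].NC(=O)[CH:5]=[CH2:8]`

Groups come straight off the drawing: an isopropyl group sits on C3 of one molecule, and a primary amide group sits on C5 of the other. The whole step as drawn: `CC(C)/[CH:3]=[S+:1]/[O-:6].NC(=O)[CH:5]=[CH2:8]>>CC(C)[C@H:3]1[S:1][O:6][C@H:5](C(N)=O)[CH2:8]1`. The step drawn here, read from left to right, is a 1,3-dipolar cycloaddition of a sulfine (a thiocarbonyl oxide) to an alkene.

Left molecule. C3 carries the isopropyl group and one hydrogen, and it is double-bonded to S1. S1 carries the formal positive charge and is bonded to O6, which carries the formal negative charge. The molecule is neutral overall, and the three-atom unit C3, S1, O6 has C3 and O6 as its two ends.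

Right molecule: acrylamide. Its carbon-carbon double bond joins C5 to C8. C5 carries one hydrogen and the amide group, attached through the carbonyl carbon. C8 is a methylene end with two hydrogens. The amide nitrogen and the carbonyl stay as drawn.

Now the bonds. Two bonds form, each from one end of the three-atom unit to one alkene carbon. C3-C8 forms, joining the isopropyl-bearing carbon to the methylene end. O6-C5 forms, joining the oxygen to the amide-bearing carbon. C3-S1 drops to a single bond, and C8-C5 drops to a single bond. S1-O6 is drawn as a single bond on both sides of the arrow. At the saddle point the reacting atoms form a ring of five atoms, exo, with the amide carbonyl s-cis to the C8-C5 double bond.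

The product has a new five-membered ring, running C3, S1, O6, C5, C8, and carries no formal charges. C3 now bears the isopropyl group, one hydrogen, S1 and C8. C5 now bears the amide group, one hydrogen, O6 and C8. Both are stereocentres as drawn.

Barriers from the separated molecules, in electronic energy, in the gas phase, on geometries optimised at B3LYP-D3(BJ)/def2-SVP. This step's barrier is 11.9 kcal/mol at B3LYP/def2-SVP and 2.9 kcal/mol at B3LYP-D3(BJ)/def2-SVP: it moves by -9.0 kcal/mol. Of its class 423 steps are computed alike: for them that move has a median of -10.3 kcal/mol, and eight of ten lie between -12.4 kcal/mol and -8.1 kcal/mol: this step lies inside that span. Add the class's median to a barrier at B3LYP/def2-SVP: in eight of ten or more of these steps the sum lay within 2.2 kcal/mol of the barrier at B3LYP-D3(BJ)/def2-SVP; on a next step of the class allow for as much. Held against this step: the sum, 1.6 kcal/mol, lies 1.3 kcal/mol from the barrier at B3LYP-D3(BJ)/def2-SVP, 2.9 kcal/mol: inside the allowance. A basis as small as def2-SVP describes oxidised sulfur poorly. On the same geometries the more reliable ωB97M-V/def2-TZVP gives this step a barrier of 14.8 kcal/mol.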